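Start with the groups. In `O=[C:11]1[O:5][C@H:3]2[CH:8]=[CH:7][C@@H:10]1[CH:1]=[C:4]2c1ccc([N+](=O)[O-])cc1` the bridgehead C3 carries one hydrogen and the lactone oxygen O5, and its neighbour C4 carries the para-nitrophenyl group. The other bridgehead, C10, carries one hydrogen and the lactone carbonyl carbon C11. Written out, the step is `O=[N+]([O-])c1ccc([C:4]2=[CH:1][C@@H:10]3[C:11](=O)[O:5][C@H:3]2[CH:8]=[CH:7]3)cc1>>O=[C:11]=[O:5].O=[N+]([O-])c1ccc(-[c:4]2[cH:3][cH:8][cH:7][cH:10][cH:1]2)cc1`. As drawn, from left to right, this step is a retro-Diels-Alder loss of carbon dioxide from the bicyclic adduct of a 2-pyrone and an alkyne.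

Now the skeleton. C3 and C10 are joined by three bridges of two atoms each: C4 and C1, C8 and C7, O5 and C11. The carbons C3, C4, C1, C10, C7 and C8 make up a six-membered ring, with C1-C4 and C7-C8 as its two drawn double bonds. C1, C7 and C8 each bear one hydrogen, and C11 also bears the carbonyl oxygen.

Two bonds break: C10-C11 and C3-O5, the links that tie the lactone bridge to the bridgeheads. That bridge leaves as carbon dioxide, and O5-C11 rises to a double bond there, next to the carbonyl bond that C11 already has. What is new in the other product is a benzene ring built from the six ring carbons, with C10-C7, C10-C1, C8-C3 and C3-C4 gaining double-bond character. C3 and C10 now bear one hydrogen each and no bridge, and the para-nitrophenyl group on C4 is now a substituent on that benzene ring, giving a biaryl.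

Counted from the reactant at its lowest located minimum: electronic energies, gas phase, geometries from B3LYP-D3(BJ)/def2-SVP throughout. This step's barrier is 20.4 kcal/mol at M06-2X/def2-TZVP and 20.0 kcal/mol at ωB97M-V/def2-TZVP: it moves by -0.4 kcal/mol. Among the 357 steps of its class computed alike the median move is -0.4 kcal/mol; between -0.7 kcal/mol and -0.1 kcal/mol lie eight of ten: this step lies inside that span. Add the class's median to a barrier at M06-2X/def2-TZVP: in eight of ten or more of these steps the sum lay within 0.3 kcal/mol of the barrier at ωB97M-V/def2-TZVP; on a next step of the class allow for as much. Left as it stands, this step's 20.4 kcal/mol at M06-2X/def2-TZVP lies 0.4 kcal/mol from its barrier at ωB97M-V/def2-TZVP; once the median is added the distance is 0.0 kcal/mol (the sum: 20.0 kcal/mol): within the allowance. The 357 steps counted include this step.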